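Start with the ring of five atoms in which the bonds change at the saddle point of this reaction: `CC[N+:8](=[CH2:9])[O-:2].FC(F)(F)[C:6]#[CH:3]>>CC[N:8]1[CH2:9][C:6](C(F)(F)F)=[CH:3][O:2]1`. Go round that ring with your finger and you pass C9, N8, O2, C3 and C6, and then you are back at C9. The step drawn here, read from left to right, is a 1,3-dipolar cycloaddition of a nitrone to an alkyne.

Which atoms does each partner bring? The nitrone, `CC[N+:8](=[CH2:9])[O-:2]`, brings three of them in a row: C9, N8 and O2. You see C9 as a methylene end, with two hydrogens, joined by a double bond to N8. N8 bears the formal positive charge and also an ethyl group, and it is joined by a single bond to O2, which bears the formal negative charge and has no other neighbour. The alkyne, `FC(F)(F)[C:6]#[CH:3]`, brings the other two, C6 and C3, joined by a triple bond. What sits on them? C3 is the terminal carbon and bears one hydrogen. C6 bears the trifluoromethyl group, so the three fluorines stand one carbon away from a reacting atom.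

Now pair the ends. Where does the methylene end go? In the product, `CC[N:8]1[CH2:9][C:6](C(F)(F)F)=[CH:3][O:2]1`, C9 is bonded to C6, the carbon with the trifluoromethyl group, and O2 is bonded to C3, the carbon with the hydrogen. So C9-C6 forms and O2-C3 forms: two new bonds, each between one end of the nitrone and one end of the alkyne. Does any bond break? As drawn, none does: every atom of the starting pair stays bonded to its old neighbours. C9-N8 drops to a single bond. C6-C3 goes from triple to double, and that double bond carries the trifluoromethyl group at C6 and the hydrogen at C3. N8-O2 is drawn as a single bond on both sides of the arrow. And the formal charges? N8 and O2 carry none in the product, where N8 keeps its ethyl group and C9 keeps its two hydrogens.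

A bond's progress is the share made of its change in Wiberg bond order from end to end of the path; the energies, electronic, in the gas phase, at B3LYP-D3(BJ)/def2-SVP, count from the complex of the two partners. This step's barrier is 10.0 kcal/mol and its reaction energy -49.4 kcal/mol. The saddle point in numbers: C9-C6 2.22 Å (bond order 0.31) and O2-C3 2.07 Å (bond order 0.34). 29%: so far, on the mean, the two forming bonds have come at the saddle point; over 223 steps of the class, computed alike, the median is 31%, and the middle eight tenths run from 28% to 33%: this step lies at the lower edge of that span, within a point of its end. Up to a reaction energy of -43.3 kcal/mol, their median, these steps make up the more downhill half, with saddle points at a median of 29%; the other half at 32%: in this class the bonds have come less far at the saddle points of the more downhill steps; this step is of the more downhill half. Over 87 classes computed alike the classes' saddle points lie at a median of 27% in the most downhill third of the classes, by their median reaction energies (-107.9 kcal/mol to -31.5 kcal/mol), of 39% in the middle third and of 51% in the third at the uphill end (-9.5 kcal/mol to +39.7 kcal/mol); this step's class, at -43.3 kcal/mol, stands in the first third; for related steps textbooks know this direction, the more downhill the earlier the saddle point, as the Hammond postulate. Within 3 points of the median of this step's class: there lie eight of ten or more of its steps, and so much a next step of the class has to allow for; less far the more downhill that next step is.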